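In the reactant `C/[N:4]=[C:6](\O)[CH:5](C)[C:1](C)=O` the nitrogen N4 carries a methyl group and is doubly bonded to C6, which also bears a hydroxyl group. C6 is joined to C5, a saturated carbon with a methyl group and one hydrogen. C5 in turn holds C1, the carbon of an acetyl group. In the product `C[N:4]([C:1](C)=O)/[C:6](O)=[CH:5]\C` the acetyl group sits on nitrogen.

Which bonds must change for that? N4-C1 forms and C1-C5 breaks. In the drawn structures C6-C5 rises to a double bond and N4-C6 drops to a single bond. The reacting atoms N4, C1, C5 and C6 form a ring of four atoms at the transition state.

What would one expect from the structures alone? The forecaster reasoned that the lone pair on N4 is free to attack the carbonyl carbon C1. It expected the nitrogen to build its bond to C1 at the outset, with negative charge pushed onto the ketone oxygen, and it expected C1-C5 to let go only afterwards. The path should therefore run as addition and then cleavage within a single transition state. The forecaster argued that the small ring and the uncatalysed cleavage of a carbon-carbon bond would cost energy. It thought that the well-placed lone pair and the conjugation gained in the product would work against that cost. The forecaster concluded that the transition state would lie in the middle of the path.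

Two conventions are needed for the walk along the path: the level is B3LYP-D3(BJ)/def2-SVP in the gas phase and the energies are given in electronic energy, unless something else is named; a barrier is counted from the minimum at the reactant end of the path; and the bond orders are of Wiberg's kind, in the IAO basis.

How high is the climb? The saddle point of the path corresponds to a 41.2 kcal/mol barrier in electronic energy above the minimum at the reactant end of the path at B3LYP-D3(BJ)/def2-SVP in the gas phase. On the same geometries, a second functional yields a 43.8 kcal/mol barrier in electronic energy above the minimum at the reactant end of the path at ωB97M-V/def2-TZVP//B3LYP-D3(BJ)/def2-SVP in the gas phase. On the height: the blind forecast of 31.0 kcal/mol for the barrier in electronic energy above the minimum at the reactant end of the path at B3LYP-D3(BJ)/def2-SVP in the gas phase was 10.2 kcal/mol too low.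

Where on the path does the top lie? In the calculation, the transition state comes at 41% of the stretch of the path in which the bonds change. The blind forecast that the transition state would be central holds: judged by how far the bond changes have come, the transition state is central.

What do the acetyl carbon's two bonds look like just beyond the top? Here C1 still has both N4 and C5 as neighbours to be looked at: at 51% of the stretch of the path in which the bonds change the electronic energy at B3LYP-D3(BJ)/def2-SVP in the gas phase is 36.9 kcal/mol above the minimum at the reactant end of the path, with N4-C1 at 1.50 Å (bond order 0.86), C1-C5 at 2.24 Å (0.25).

Do the two bonds change in sequence? For the bond to nitrogen, N4-C1 reaches half of its change at 33% of the stretch of the path in which the bonds change; for the bond to carbon, C1-C5 reaches half of its change at 42% of that stretch. As to the sequence, the blind forecast that N4-C1 would change before C1-C5 along the path has the numbers leaning in its favour: they put N4-C1 ahead, though not by enough on every measure for a firm call.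

Is there a pause between one change and the other? Regarding the shape of the path, the forecast that the path would run in two stages does not hold: along the path the bonds change in one stage.

What remains is the product end, where the acetyl group has to be looked for on nitrogen and C5 stands apart from it: at 99% of the stretch of the path in which the bonds change the electronic energy at B3LYP-D3(BJ)/def2-SVP in the gas phase is 6.7 kcal/mol above the minimum at the reactant end of the path, with N4-C1 at 1.42 Å (bond order 1.04), C1-C5 at 2.92 Å (0.02).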